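What happens when this azide meets this ketone, and how high is the barrier on the way?

Good question, and we can take it slowly, starting from the drawing. Here is the reaction with its labels: `Fc1c(F)c(F)c([N:6]=[N+:7]=[N-:2])c(F)c1F.C=CC(=O)[CH:1]=[CH2:3]>>C=CC(=O)[C@@H:1]1[N:2]=[N:7][N:6](c2c(F)c(F)c(F)c(F)c2F)[CH2:3]1`. Read the azide from its ring outward. The chain of three nitrogens runs N6, N7, N2. N6 sits on a benzene ring that carries five fluorine atoms, and N2 is the free end of the chain, with the formal negative charge. N7, in the middle, has the formal positive charge. Now the ketone. It has a carbonyl group with a vinyl group on each side. C1 is the carbon of one vinyl group that sits right next to the carbonyl group, and C3 is the methylene end of that same vinyl group. The other vinyl group carries no labels, and the drawing leaves it as it is.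

The step drawn here, read from left to right, is a 1,3-dipolar cycloaddition of an azide to an alkene.

Compare the two sides of the drawing. On the right, N6 is bonded to C3 and N2 to C1, so a ring of five atoms closes: C1, N2, N7, N6, C3. Both N6-C3 and N2-C1 are new bonds. C3-C1 drops to a single bond, and N6-N7 drops to a single bond as well. C1 now carries the carbonyl group with its vinyl group, and N6 keeps its fluorinated ring.

The drawing leaves open where the transition state lies and how high it stands, so those are the things to follow along the path. For the numbers, unless something else is named, barriers are counted from the complex of the two partners and given in electronic energy, in the gas phase, at B3LYP-D3(BJ)/def2-SVP. In the same way, the bond orders are of Wiberg's kind, in the IAO basis.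

Now look at the two pairs of atoms that the drawing joins, N6 with C3 and N2 with C1. The point at 2% of the stretch of the path in which the bonds change has an electronic energy at B3LYP-D3(BJ)/def2-SVP in the gas phase of 8.4 kcal/mol above the complex of the two partners, with 2.50 Å for N6-C3 (bond order 0.07), 2.74 Å for N2-C1 (0.04).

Where does the transition state lie on this stretch? 46% of the stretch of the path in which the bonds change lies before the transition state.

How high does it stand? The calculation finds a barrier of 17.2 kcal/mol at B3LYP-D3(BJ)/def2-SVP in the gas phase, in electronic energy, above the complex of the two partners. Right beside it stands a barrier of 20.6 kcal/mol at ωB97M-V/def2-TZVP//B3LYP-D3(BJ)/def2-SVP in the gas phase, in electronic energy, above the complex of the two partners.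

At the transition state the reacting atoms form a ring of five atoms, and the shape is s-cis: the carbonyl group on C1 has its oxygen on the same side of its bond to C1 as the double bond C3-C1.

How far have the bond changes come at that point? Judged by how far the bond changes have come at the transition state, 36% on average (under 40% early, over 60% late), the transition state is early; the per cent of the stretch says where it lies on the way, which is another measure. The path runs in one stage.

Return now to N6 with C3 and N2 with C1. The point at 50% of the stretch of the path in which the bonds change has an electronic energy at B3LYP-D3(BJ)/def2-SVP in the gas phase of 17.0 kcal/mol above the complex of the two partners, with 2.02 Å for N6-C3 (bond order 0.42), 2.18 Å for N2-C1 (0.36). The path goes on beyond the point at 50% of that stretch: the energy there is still 34.4 kcal/mol above the minimum at the product end of the path. The step comes out with a -17.4 kcal/mol reaction energy at B3LYP-D3(BJ)/def2-SVP in the gas phase, in electronic energy, between the minima at the two ends of the path.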